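`C/[CH:7]=[C:9](/C)[CH:4](O)[CH:8]=O`

The bond to be made is C8-C7, and the bond to be broken is C4-C8. In the reactant `C/[CH:7]=[C:9](/C)[CH:4](O)[CH:8]=O` the aldehyde carbon C8 hangs on C4, the carbon that bears the hydroxyl group. In the product `C[CH:7]([CH:8]=O)/[C:9](C)=[CH:4]\O` the same aldehyde group hangs on C7, the carbon that carries one methyl group and one hydrogen.

What happens to the carbons in between? C9 links C4 and C7 and keeps its own methyl group throughout. As drawn, C9-C7 drops to a single bond and C4-C9 rises to a double bond. The hydroxyl group stays on C4 and ends up on a double bond. The whole reaction is `C/[CH:7]=[C:9](/C)[CH:4](O)[CH:8]=O>>C[CH:7]([CH:8]=O)/[C:9](C)=[CH:4]\O`.

What shape must the reacting atoms take? C8 has to touch C7 while still attached to C4, and C9 joins these two carbons. The reacting atoms C4, C9, C7 and C8 therefore close a ring of four atoms at the transition state.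

Three things are open. How high is the barrier for moving the aldehyde group across? Where on the path does the transition state lie? And does the path pass through one stage or through several?

To follow the bonds, a convention is needed: by bond order is meant the Wiberg bond order in the IAO basis, by charge the IAO charge. For the energies, barriers are counted from the minimum at the reactant end of the path; unless something else is named they are given in electronic energy, in the gas phase, at B3LYP-D3(BJ)/def2-SVP.

The place to look on the reactant side of the path is the pair of distances from C8 to its two partners. In the calculation, 24% into the stretch of the path in which the bonds change, the electronic energy at B3LYP-D3(BJ)/def2-SVP in the gas phase stands at 31.8 kcal/mol above the minimum at the reactant end of the path; C8-C7 is 2.33 Å long (bond order 0.17), C4-C8 is 1.70 Å long (0.79).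

Where is the top? According to the calculation, the transition state comes at 51% of the stretch of the path in which the bonds change. Furthermore, judged by how far the bond changes have come, the transition state is central.

How do the two distances from C8 stand at that place? There, 51% into the stretch of the path in which the bonds change, the electronic energy at B3LYP-D3(BJ)/def2-SVP in the gas phase stands at 50.7 kcal/mol above the minimum at the reactant end of the path; C8-C7 is 2.05 Å long (bond order 0.44), C4-C8 is 1.99 Å long (0.44).

How far along is each bond when its change is at the midpoint? For the new bond, C8-C7 reaches half of its change at 55% of the stretch of the path in which the bonds change. For the old bond, C4-C8 reaches half of its change at 48% of that stretch.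

Is there any resting place for the aldehyde group on its way? As computed, the path runs in one stage.

How high is the top? The path itself shows a barrier in electronic energy above the minimum at the reactant end of the path at B3LYP-D3(BJ)/def2-SVP in the gas phase that comes to 50.7 kcal/mol. A single-point energy on the same geometries yields a barrier in electronic energy above the minimum at the reactant end of the path at ωB97M-V/def2-TZVP//B3LYP-D3(BJ)/def2-SVP in the gas phase that comes to 52.5 kcal/mol.

What remains is the product side of the path, where the same two distances from C8 are again the thing to watch. On that side, 75% into the stretch of the path in which the bonds change, the electronic energy at B3LYP-D3(BJ)/def2-SVP in the gas phase stands at 35.1 kcal/mol above the minimum at the reactant end of the path; C8-C7 is 1.77 Å long (bond order 0.76), C4-C8 is 2.22 Å long (0.21).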